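In `C[C:8](C)=[CH:5][CH2:1][O:2][S@@:4](=O)c1cccc([N+](=O)[O-])c1>>C[C:8](C)([CH:5]=[CH2:1])[S:4](=O)(c1cccc([N+](=O)[O-])c1)=[O:2]`, the bond C8-S4 has to be made and the bond C1-O2 has to be broken. As drawn, from left to right, this step is a [2,3] rearrangement of an allyl sulfinate to an allyl sulfone. The reactant is an ester of a sulfinic acid. Its sulfur atom S4 carries three groups: the singly bonded oxygen O2, a doubly bonded oxygen and a benzene ring. S4 is drawn with a defined configuration. The benzene ring bears a nitro group meta to the ring carbon attached to S4. O2 links S4 to the methylene carbon C1, and C1 is bonded to C5, an alkene carbon with one hydrogen. C5 is joined by a double bond to C8, an alkene carbon that bears two methyl groups and no hydrogen. The product is an isomer of the reactant and a sulfone. Its sulfur atom S4 carries four groups: two doubly bonded oxygens, one of which is O2, the nitrophenyl ring, and C8. S4 is drawn with no defined configuration in this molecule. C8 now has four neighbours, namely two methyl carbons, S4 and C5, and it bears a vinyl group made up of C5 and C1. The new bond C8-S4 ends at the alkene carbon that is not bonded to C1 in the reactant. With C1-O2 lost, C1 is a terminal methylene carbon. O2-S4 rises to a double bond. C5-C1 rises to a double bond, and C8-C5 drops to a single bond. By reaction energy is meant the difference between the reactant and the product, each at its lowest located minimum; one set of geometries, optimised at B3LYP-D3(BJ)/def2-SVP, serves both levels; all energies are electronic energies in the gas phase. From B3LYP-D3(BJ)/def2-SVP to ωB97M-V/def2-TZVP this step's reaction energy goes from 6.7 kcal/mol to -7.7 kcal/mol: the reaction energy shifts by -14.4 kcal/mol; the reaction energy's sign turns between the two levels. Over 98 counted steps of this class, the shift has a median of -14.6 kcal/mol, eight of ten from -15.4 kcal/mol to -13.5 kcal/mol; this step is not among those counted; it lies inside that span. On a further step of the class, take 14.6 kcal/mol off the value at B3LYP-D3(BJ)/def2-SVP, and the result estimates that step's reaction energy at ωB97M-V/def2-TZVP, with a margin of 1.1 kcal/mol, that span's farthest reach from its median; what the margin covers is the shift's spread among the counted steps, not the error of either level. Worked on this step, 6.7 kcal/mol less 14.6 kcal/mol makes -7.9 kcal/mol, where ωB97M-V/def2-TZVP gives -7.7 kcal/mol, 0.2 kcal/mol away, inside the margin; without the median shift the two values lie 14.4 kcal/mol apart.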